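I read the reaction as drawn: `[N:1]1(C)[C@@H](CCCCCCCC)[C@H]([C@@H]([C@H](O)C1)O)O.[CH2:9](C=C)[Br:4]>>C=C[CH2:9][N@+:1]1(C)C[C@@H](O)[C@@H](O)[C@H](O)[C@@H]1CCCCCCCC.[Br-:4]`. N1 carries a methyl group, a ring methylene carbon and the ring carbon that bears the octyl chain. Three other ring carbons each carry a hydroxyl group. C9 carries Br4 and a vinyl group. Two bonds change: N1-C9 forms and C9-Br4 breaks. In the product N1 holds four carbons and a positive formal charge, and Br4 stands alone as bromide.

In kind, the step is a displacement of halide from an alkyl halide by a tertiary amine.

Now I ask how high the barrier is. One saddle point can carry several correct numbers. Which kind of energy does a number belong to? From where is it counted? I take these questions one at a time.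

I fix the convention: barriers count from the separated molecules, as gas-phase electronic energy, unless said otherwise. Both geometries and energies come from OrbMol v2, which is a neural network potential. On that footing the step carries an 18.6 kcal/mol barrier above the separate molecules, in electronic energy. The path was followed from one starting conformer.

Next I change the kind of energy. I go straight to the one treatment available here. In the treatment of low modes after Grimme, each vibration's entropy lies between that of a harmonic oscillator and that of a free rotor, with softer vibrations closer to the rotor, while zero-point energy and enthalpy stay harmonic. Free energy (298 K, 1 atm, low modes after Grimme) in place of electronic energy lifts the barrier from the separated molecules by 15.7 kcal/mol. I write the result down as a 34.3 kcal/mol barrier above the isolated molecules, in free energy.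

Now I move the zero. Two partners can be counted apart, or they can be counted as a pair. I take the pair. From the partners' complex the electronic barrier is 6.1 kcal/mol higher than from the separated molecules. I note a 24.7 kcal/mol barrier above the partners' complex, in electronic energy. One number remains, and I write it beside that one: a 27.9 kcal/mol barrier above the partners' complex, in free energy. The potential mimics ωB97M-V/def2-TZVPD.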